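Which bonds change in this step? Here it is, and we can read it together: `[CuH:1]<-1(<-[CH2:4]=[CH:3]1CC(C)(/C=C1/C(CC[C@H]1C(=C)C)=O)C)(<-[P](C)(C)C)<-[P](C)(C)C>>[Cu:1](<-[P](C)(C)C)([CH2:4][CH2:3]CC(C)(/C=C1/C(CC[C@H]1C(C)=C)=O)C)<-[P](C)(C)C`. In the drawing C3-H1 forms while Cu1-H1 and Cu1-C3 break. The step is the shift of a hydride from copper to the inner carbon of a bound alkene. Now read the left side of the drawing. Cu1 holds H1 and the vinyl group C3-C4, which sits on a chain ending in a five-membered ketone ring. That ring carries an isopropenyl group and an alkene of its own. The ligands on Cu1 at the start include two trimethylphosphine ligands. On the right side, Cu1 is bonded to C4 and keeps its phosphine ligands, while C3 holds the former H1, and the vinyl group has become an alkyl chain on copper. Behind structures and energies stands the neural network potential OrbMol v2; the potential was trained to reproduce ωB97M-V/def2-TZVPD, and geometries and energies carry a correction from a small network, which learned at that level from related steps but from none that leave copper on the end carbon.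

Before the shape, let us put to the drawing what it leaves open. How do we read the links between the ligands and copper? Arrows in the drawing mark atoms through which ligands lend electrons to the metal, and neighbouring carbons with arrows are held side-on as one unit. Which end of C3-C4 takes H1? The drawing set the direction of addition, the calculation did not choose it, and the direction that puts Cu1 on C3 is not covered here. What about the isopropenyl group and the ring alkene, did either get a turn at copper? No other reactive group of the molecule was tried. Which spin state applies? The complex was taken as a singlet at all three points.

Now follow H1 as it travels from Cu1 to C3. Cu1-H1 is 1.60 Å at the start and 1.62 Å in the transition structure, and Cu1-C3 goes from 2.26 Å at the start to 2.15 Å in the transition state. At the saddle point C3-H1 measures 1.65 Å, while C3-C4 runs from 1.35 Å at the start to 1.42 Å in the transition structure. Bond lengths at the end are left out, as too few were checked.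

Then come the energies. The measure is gas-phase electronic energy, from the first minimum. The path from copper to carbon crosses a saddle point 13.7 kcal/mol above the start. One starting conformer underlies the barrier. The step ends 15.0 kcal/mol below its start, which leaves 28.7 kcal/mol for the reverse step. Keep one last point beside these figures when you read them: electronic energies hold no zero-point energy, and a hydrogen moves in this step.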